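`CC(C)(C)OC(=O)[C:3](=[CH2:4])[CH2:6][S@@:8](C)=[O:9]`

Start with what you can see on the drawing. C3 carries the tert-butyl ester group and is double-bonded to the methylene end C4. C3 also holds C6, a methylene group bonded to S8. S8 bears a methyl group and the oxygen O9. Here is the step: `CC(C)(C)OC(=O)[C:3](=[CH2:4])[CH2:6][S@@:8](C)=[O:9]>>CC(C)(C)OC(=O)[C:3]([CH2:4][O:9][S:8]C)=[CH2:6]`.

The step drawn here, read from left to right, is a [2,3]-sigmatropic rearrangement of an allylic sulfoxide or selenoxide (the Mislow-Evans type).

Which bonds change? C4-O9 forms and C6-S8 breaks. C4-C3 drops to a single bond, C3-C6 rises to a double bond, and S8-O9 drops to a single bond. The atoms C3, C4, C6, S8 and O9 form a ring of five atoms at the transition state.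

What should you anticipate from these structures? The forecaster pictured a concerted shift with little charge separation. The forecaster reasoned that the ester would make C4 somewhat electrophilic. That should assist the approach of O9 and should lower the barrier slightly. And the energy balance? The forecaster judged that the new carbon-oxygen bond would gain some energy. It reasoned that losing the sulfur-oxygen double bond would cost more. The forecaster expected the step to be uphill.

Now, how high is the climb? Unless something else is named, an energy here is an electronic energy at ωB97M-V/def2-TZVP on geometries from B3LYP-D3(BJ)/def2-SVP in the gas phase and a barrier is counted from the reactant at its lowest located minimum. The calculation gives a barrier of 26.0 kcal/mol in electronic energy above the reactant at its lowest located minimum at ωB97M-V/def2-TZVP//B3LYP-D3(BJ)/def2-SVP in the gas phase. The blind forecast of 23.0 kcal/mol for the barrier in electronic energy above the reactant at its lowest located minimum at ωB97M-V/def2-TZVP//B3LYP-D3(BJ)/def2-SVP in the gas phase proved 3.0 kcal/mol too low.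

That is one number for the saddle point, and you can quote others. Add the zero-point energy and you have a barrier of 25.0 kcal/mol in electronic energy with zero-point energy above the reactant at its lowest located minimum at ωB97M-V/def2-TZVP//B3LYP-D3(BJ)/def2-SVP in the gas phase. Go on to enthalpy and you reach a barrier of 24.8 kcal/mol in enthalpy above the reactant at its lowest located minimum at ωB97M-V/def2-TZVP//B3LYP-D3(BJ)/def2-SVP in the gas phase. Free energy comes next, as a barrier of 25.2 kcal/mol in free energy (harmonic, 1 atm) above the reactant at its lowest located minimum at ωB97M-V/def2-TZVP//B3LYP-D3(BJ)/def2-SVP in the gas phase. Change the treatment of the low modes and you get a barrier of 25.1 kcal/mol in free energy (low modes after Grimme, 1 atm) above the reactant at its lowest located minimum at ωB97M-V/def2-TZVP//B3LYP-D3(BJ)/def2-SVP in the gas phase.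

What is a standard state? It is the fixed reference concentration to which the free energy of a dissolved species is referred, in place of a fixed reference pressure. Move to that state and the harmonic treatment offers a barrier of 25.2 kcal/mol in free energy (harmonic, 1 M) above the reactant at its lowest located minimum at ωB97M-V/def2-TZVP//B3LYP-D3(BJ)/def2-SVP in the gas phase. The low-mode treatment offers a barrier of 25.1 kcal/mol in free energy (low modes after Grimme, 1 M) above the reactant at its lowest located minimum at ωB97M-V/def2-TZVP//B3LYP-D3(BJ)/def2-SVP in the gas phase.

What about the method itself? Level after level on the same structures (the saddle point and the minima on both sides, from B3LYP-D3(BJ)/def2-SVP), the barrier in electronic energy above the reactant at its lowest located minimum in the gas phase reads 15.1 kcal/mol at B3LYP-D3(BJ)/def2-SVP, 21.3 kcal/mol at M06-2X/6-311+G(d,p), 17.6 kcal/mol at PBE0-D3(BJ)/def2-SVP, 23.5 kcal/mol at PBE0-D3(BJ)/def2-TZVP and 26.0 kcal/mol at ωB97M-V/def2-TZVP. How far does each sit from the level of the geometries? Keeping the basis set, set against B3LYP-D3(BJ)/def2-SVP, PBE0-D3(BJ)/def2-SVP//B3LYP-D3(BJ)/def2-SVP raises the barrier, counted from the reactant at its lowest located minimum, by 2.5 kcal/mol; both barriers are in electronic energy in the gas phase. Changing the basis set as well, set against B3LYP-D3(BJ)/def2-SVP, PBE0-D3(BJ)/def2-TZVP//B3LYP-D3(BJ)/def2-SVP raises the barrier, counted from the reactant at its lowest located minimum, by 8.4 kcal/mol; both barriers are in electronic energy in the gas phase. Then, set against B3LYP-D3(BJ)/def2-SVP, M06-2X/6-311+G(d,p)//B3LYP-D3(BJ)/def2-SVP raises the barrier, counted from the reactant at its lowest located minimum, by 6.2 kcal/mol; both barriers are in electronic energy in the gas phase.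

Where does the step lead? The path ends with a reaction energy that comes to -8.2 kcal/mol in electronic energy between the minima at the two ends of the path at B3LYP-D3(BJ)/def2-SVP in the gas phase. The calculation also has a reaction energy that comes to 2.8 kcal/mol in electronic energy between the minima at the two ends of the path at ωB97M-V/def2-TZVP//B3LYP-D3(BJ)/def2-SVP in the gas phase. The step shows a reaction energy that comes to 3.7 kcal/mol in electronic energy between the reactant and the product, each at its lowest located minimum at ωB97M-V/def2-TZVP//B3LYP-D3(BJ)/def2-SVP in the gas phase. The blind forecast of 6.0 kcal/mol for the reaction energy in electronic energy between the reactant and the product, each at its lowest located minimum at ωB97M-V/def2-TZVP//B3LYP-D3(BJ)/def2-SVP in the gas phase proved 2.3 kcal/mol too high.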